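`O=[C:8]=[C:7](F)F.Cl[C:4]#[CH:2]>>O=[C:8]1[C:7](F)(F)[C:4](Cl)=[CH:2]1`

`O=[C:8]=[C:7](F)F.CC(C)(C)[C:4]#[CH:2]>>CC(C)(C)[C:4]1=[CH:2][C:8](=O)[C:7]1(F)F`

Read from left to right, both reactions drawn here are of one class: each is a [2+2] cycloaddition of a ketene with an alkyne to a cyclobutenone.

Both reactions share one ketene, difluoroketene: its carbon C8 carries the oxygen and is doubly bonded to C7, which carries two fluorine atoms. Both also use a terminal alkyne, with a triple bond C2-C4 and one hydrogen on C2. In each reaction two bonds form, C7-C4 and C8-C2, and these join the two molecules into a ring. C7-C8 drops to a single bond, and C2-C4, triple in the alkyne, is a double bond in the product. No atom leaves either molecule. The one group that is changed stands on C4. In the chloro member it is a chlorine atom; in the tert-butyl member it is a tert-butyl group, attached through its central carbon, which carries three methyl groups. C4 is itself a reacting atom, the one that receives the new bond to C7, and C2 is its neighbour. Each product is a cyclobutenone, a four-membered ring of C8, C7, C4 and C2, with the carbonyl at C8, both fluorine atoms on C7 and the hydrogen on C2.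

Both levels use one set of geometries, optimised at B3LYP-D3(BJ)/def2-SVP; the barriers are given in electronic energy, in the gas phase; both members' barriers are counted from the separated molecules; at 1.0 kcal/mol or less a gap counts as too close to call. The chloro member comes to a barrier of 10.5 kcal/mol at M06-2X/def2-TZVP, the tert-butyl member to one of 4.3 kcal/mol; between the two lies a gap of 6.2 kcal/mol, the tert-butyl member being the lower. At ωB97M-V/def2-TZVP the calculation gives 10.9 kcal/mol for the chloro member and 4.6 kcal/mol for the tert-butyl member; the gap is 6.3 kcal/mol, and the lower barrier is the tert-butyl member's. With the change of level the chloro member's barrier moves by +0.4 kcal/mol and the tert-butyl member's by +0.3 kcal/mol; the tert-butyl member's barrier less the chloro member's makes a gap of -6.2 kcal/mol before the change and of -6.3 kcal/mol after, a move of 0.1 kcal/mol. For the 68 pairs counted in this class, which 57 reactions make up, by size, the median move is 0.6 kcal/mol for a barrier and 0.5 kcal/mol for a gap, and eight gaps of ten move by 1.2 kcal/mol or less; where the gap is called at M06-2X/def2-TZVP, in 56 pairs, the order holds at ωB97M-V/def2-TZVP in 56, turns in none and is too close to call in none; the count takes in this pair too. If a further pair of this class is in question, carry the gap over from M06-2X/def2-TZVP to ωB97M-V/def2-TZVP unchanged and allow 1.2 kcal/mol, which covers eight cases of ten; against a gap's 0.5 kcal/mol, a barrier's own median move is 0.6 kcal/mol: more, but not twice as much; how true either level is lies outside these numbers. Worked on this pair: a move of 0.1 kcal/mol, within the allowance of 1.2 kcal/mol; the order of the two holds, with the tert-butyl member the lower at M06-2X/def2-TZVP as at ωB97M-V/def2-TZVP.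

How often such an estimate holds was counted on some computed cases of the class; for further cases it may hold less often.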